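A: The step as drawn is `CCC/[CH:4]=[CH:9]/[CH2:2][O:1][CH:5]=[CH2:3]>>CCC[C@@H:4]([CH2:3][CH:5]=[O:1])[CH:9]=[CH2:2]`. C4 carries the propyl group and a hydrogen and is doubly bonded to C9. C9 is joined to the methylene C2, and C2 sits on the ether oxygen O1. O1 also bears C5, which is doubly bonded to the methylene C3. This is an allyl vinyl ether.

B: Which atoms are the reacting ends of that chain?

A: Read along it: C3, C5, O1, C2, C9, C4. Six atoms stand in a row, with a double bond at each end of it. In the product C3-C4 is a new bond, and O1-C2 breaks.

B: What does that leave on each side?

A: On the oxygen side, C5-O1 rises to a double bond and C3-C5 drops to a single bond, so C5 ends as an aldehyde carbon. On the other side, C2-C9 rises to a double bond and C9-C4 drops to a single bond, so C2 and C9 end as a vinyl group on C4.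

B: And C4 itself?

A: C4 begins as an alkene carbon and ends with four different groups: hydrogen, propyl, vinyl and the two-carbon arm through C3 to the aldehyde. One bond forms and one breaks in the step, and the count of double bonds stays at two.

B: What shape do the reacting atoms take on the way across?

A: At the transition state the reacting atoms form a ring of six atoms, a boat.

B: How high is the barrier of that boat?

A: No structure was relaxed in a solvent: each number there rests on single points at the gas-phase geometries and is set against the gas phase; energies are electronic, at B3LYP-D3(BJ)/def2-SVP, the barrier counted from the minimum at the reactant end of the path; 0.5 kcal/mol or less counts as about the same. The calculation finds a barrier of 31.0 kcal/mol in the gas phase.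

B: In the conductor-like model acetonitrile lowers the barrier by 1.6 kcal/mol and toluene lowers it by 0.8 kcal/mol. In SMD acetonitrile lowers the barrier by 1.2 kcal/mol and toluene lowers it by 0.7 kcal/mol.

A: The conductor-like model and SMD lie within 0.5 kcal/mol of each other in the barrier, for each solvent.

B: By charge is meant the IAO charge.

A: The labelled atoms are the six of the chain, C3, C5, O1, C2, C9 and C4: C3-C4 forms, O1-C2 breaks, C5-O1 rises to a double bond, C2-C9 rises to a double bond, C3-C5 drops to a single bond and C9-C4 drops to a single bond. The labelled atoms bear 0.17 e more charge, whatever its sign, at the transition state than at the reactant end of the path. In every 100 steps computed alike whose labelled atoms bear over 0.10 e more charge, signs aside, at the transition state, acetonitrile in the conductor-like model lowers the barrier in 64, raises it in 16 and leaves it about the same in 20: this step belongs to the 64 with the lower barrier; in SMD acetonitrile lowers this step's barrier.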